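Start with the drawing and trust nothing else yet: `COC(=O)[N-:7][N+:5](C)=[CH2:2].Brc1ccc([C:9]#[CH:4])cc1>>COC(=O)[N:7]1[N:5](C)[CH2:2][C:9](c2ccc(Br)cc2)=[CH:4]1`

What sits on the reacting atoms? N7 carries a negative formal charge and an ester group, a methoxycarbonyl. Its neighbour N5 carries a positive formal charge and a methyl group, and it is double-bonded to C2, a methylene end. In the other partner, C9 bears the bromophenyl ring and C4 bears a hydrogen. The bromine stands para to the alkyne on that ring.

As drawn, from left to right, this step is a 1,3-dipolar cycloaddition of an azomethine imine to an alkyne.

The drawing is plain about the connections. Two bonds form: C2-C9 and N7-C4. C2-N5 drops to a single bond, and C9-C4, a triple bond on the left, is drawn double on the right. N5 gains no new partner in the drawing. The product, `COC(=O)N1C=C(c2ccc(Br)cc2)CN1C`, holds a five-membered ring.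

That is all the drawing can tell, and the remaining claims need definitions behind them. For the bonds, bond orders are Wiberg bond orders in the IAO basis. For the energies, unless something else is named, an energy here is an electronic energy at B3LYP-D3(BJ)/def2-SVP in the gas phase and a barrier is counted from the complex of the two partners.

How far apart do C2 and C9 stand, and N7 and C4? The point at 1% of the stretch of the path in which the bonds change has an electronic energy at B3LYP-D3(BJ)/def2-SVP in the gas phase of 4.2 kcal/mol above the complex of the two partners, with 2.84 Å for C2-C9 (bond order 0.05), 2.49 Å for N7-C4 (0.08).

How high is the saddle point, then? The calculation gives a barrier of 9.0 kcal/mol above the complex of the two partners, in electronic energy at B3LYP-D3(BJ)/def2-SVP in the gas phase. Beside it stands a barrier of 12.3 kcal/mol above the complex of the two partners, in electronic energy at ωB97M-V/def2-TZVP//B3LYP-D3(BJ)/def2-SVP in the gas phase.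

And where on the path does that saddle point lie? In the calculation, 37% of the stretch of the path in which the bonds change lies before the transition state.

A place on the path is one thing; what of the bonds themselves at that point? At the transition state the two forming bonds stand, on average, at 26% of their change in bond order; under 40% counts as early and over 60% as late, so it is early; the per cent of the stretch measures something else, the place on the way.

Has one of the two, C2-C9 or N7-C4, got further than its fellow there? N7-C4 and C2-C9 are about equally far along at the transition state.

One point proves little, so do N7-C4 and C2-C9 part company anywhere along the way? Along the path N7-C4 and C2-C9 change together.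

Where exactly is each of them half changed? C2-C9 is half changed at 56% of the stretch of the path in which the bonds change, and N7-C4 is half changed at 54% of that stretch.

The path has a single stage.

What do C2-C9 and N7-C4 look like at the far side of the stretch? The point at 97% of the stretch of the path in which the bonds change has an electronic energy at B3LYP-D3(BJ)/def2-SVP in the gas phase of 42.4 kcal/mol below the complex of the two partners, with 1.56 Å for C2-C9 (bond order 0.95), 1.48 Å for N7-C4 (1.03).

The path goes on beyond the point at 97% of that stretch: the energy there is still 19.9 kcal/mol above the minimum at the product end of the path. The whole step has a reaction energy of -62.3 kcal/mol between the minima at the two ends of the path, in electronic energy at B3LYP-D3(BJ)/def2-SVP in the gas phase.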